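Start with what hangs on the reacting carbons in `[H]/N=[C:6]([C:7](C)=O)/[CH:9]=[C:5](\C)N`. C6 is the imine carbon: it is double bonded to a nitrogen that carries one hydrogen, and it bears the acetyl group through the carbonyl carbon C7. C9 is the plain methine carbon in the middle of the chain. C5, at the other end, carries a methyl group and an amino group and is drawn with a double bond to C9. In the product `C[C:7](=O)[C:5](C)(N)[CH:9]=[C:6]=N` the acetyl group has moved across. C7-C6 breaks and C7-C5 forms. C5-C9 drops to a single bond and C6-C9 rises to a double bond, so C6 ends up with a double bond on each side and C5 becomes a carbon with four single bonds, to the methyl group, the amino group, C7 and C9. The four reacting atoms C7, C6, C9 and C5 make up a ring of four atoms at the transition state.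

What would one expect from these drawings alone? The forecaster reasoned that the amino group should push electrons toward C5, and that the imine nitrogen should take up what C7 leaves at C6. It reasoned that this help should cheapen a migration that would otherwise be very costly, so it expected a barrier that was high yet eased by that assistance. The forecaster thought that the product should lie above the reactant in energy, and that C7 would have to pull away from C6 to reach the bridging position. It therefore expected the old bond to give way before the new one closed, with a transition state that should look like the product. The forecaster pictured the two bond changes as coupled through one saddle, so the path should need no intermediate.

Now to the path itself. Two conventions come with it: barriers are counted from the minimum at the reactant end of the path; unless something else is named they are given in electronic energy, in the gas phase, at B3LYP-D3(BJ)/def2-SVP, and charges are IAO charges and bond orders are Wiberg bond orders in the IAO basis.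

The place to look on the reactant side is the acetyl carbon and its two contacts to the chain ends: at 24% of the stretch of the path in which the bonds change the electronic energy at B3LYP-D3(BJ)/def2-SVP in the gas phase is 59.9 kcal/mol above the minimum at the reactant end of the path, with C7-C5 at 2.25 Å (bond order 0.16), C7-C6 at 1.79 Å (0.69). The top of the hill follows, and there the calculation finds a barrier of 65.3 kcal/mol in electronic energy above the minimum at the reactant end of the path at B3LYP-D3(BJ)/def2-SVP in the gas phase. A single-point energy on the same geometry gives a barrier of 70.0 kcal/mol in electronic energy above the minimum at the reactant end of the path at ωB97M-V/def2-TZVP//B3LYP-D3(BJ)/def2-SVP in the gas phase. On the height, the blind forecast of 38.0 kcal/mol for the barrier in electronic energy above the minimum at the reactant end of the path at B3LYP-D3(BJ)/def2-SVP in the gas phase was 27.3 kcal/mol too low. As for where that summit stands among the bond changes, the blind forecast that the transition state would be late does not hold: judged by how far the bond changes have come, the transition state is central.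

Which of the two bonds to C7 moves ahead of the other? The forecast that C7-C6 would change before C7-C5 along the path stays open: the calculation does not settle it. Is there any resting place on the way across? The forecast that the path would run in one stage holds: the path has a single stage.

What remains is to see where C7 has come to rest between its old and new partners at the product end, where at 100% of the stretch of the path in which the bonds change the electronic energy at B3LYP-D3(BJ)/def2-SVP in the gas phase is 26.2 kcal/mol above the minimum at the reactant end of the path, with C7-C5 at 1.69 Å (bond order 0.83), C7-C6 at 2.47 Å (0.02).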